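I start where the forecaster started. The forecaster thought of a ring expansion, with one molecule inserting into a ring bond of the other. Let me set the structures down and then follow that reasoning.

The whole step is `O[CH:5]=[O:7].C[CH:1]1C[NH:2]1>>C[CH:1]1C[NH:2][CH:5](O)[O:7]1`. For the names, partner A is `[O:7]=[CH:5]O`, which bears C5 and O7, and partner B is `C[CH:1]1C[NH:2]1`, which bears C1 and N2. Partner B is a three-membered ring with a methyl group on C1. Partner A has a hydroxyl group on C5, and that group is still on C5 in the product. Two bonds form, N2-C5 and C1-O7. One bond breaks, C1-N2. The product `CC1CNC(O)O1` is a five-membered ring.

Now the forecast. The forecaster reasoned that nothing helps the step along, since the hydroxyl group would stay a spectator and no proton would be shuttled. It reasoned that a neutral nitrogen would have to attack a neutral carbonyl carbon of an unreactive kind. The forecaster judged the geometry awkward, because O7 should reach C1 while N2 bonds to C5. A high barrier was therefore expected. The methyl group was expected to change that by a small net amount only. On the lengths, the forecaster argued that displacement at C1 would be the hardest part. It expected C1-N2 to be well stretched at the transition state. It thought that attack of nitrogen on the carbonyl carbon would be the easier, leading motion. N2-C5 should then be somewhat more developed. For the position, the forecaster concluded that the transition state would lie roughly midway between the two ends.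

That is the forecast. I turn to the calculation, geometry first.

I take the forming bond at nitrogen. The optimised saddle point has an N2-C5 distance of 1.50 Å at the transition state. For scale, the path ends with an N2-C5 distance of 1.45 Å at the product end of the path. On this length, the blind forecast of 1.75 Å for N2-C5 at the transition state is 0.25 Å longer than the calculated value.

Next the ring bond. It starts from a C1-N2 distance of 1.47 Å at the reactant end of the path. At the saddle point I find a C1-N2 distance of 2.06 Å at the transition state. The forecast of 2.05 Å for C1-N2 is 0.01 Å shorter than the calculated value and counts as a hit.

The third bond is the one to oxygen. The calculation finds a C1-O7 distance of 2.45 Å, against a C1-O7 distance of 1.43 Å at the product end of the path.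

What moves at the saddle point? There is a single imaginary frequency of 522i cm-1. In that mode, C1-N2 makes up 73% of the stretching of the three forming and breaking bonds in the imaginary mode.

Lengths are one measure. I want bond orders too, and I fix the terms: by bond order is meant the Wiberg bond order in the IAO basis, by charge the IAO charge, at B3LYP-D3(BJ)/def2-SVP. Bond by bond, N2-C5 stands at 83% of its change in bond order at the transition state. Then C1-N2 stands at 55% of its change in bond order, and C1-O7 stands at 25% of its change in bond order. For the two forming bonds, N2-C5 is further along than C1-O7 at the transition state. I commit to an overall figure: on average the three forming and breaking bonds stand at 55% of their change in bond order at the transition state. As for where the saddle point sits, the blind forecast that the transition state would be central holds: this is a central transition state.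

Now the energy. The convention comes before any value: barriers are counted from the separated molecules; unless something else is named they are given in electronic energy, in the gas phase, at ωB97M-V/def2-TZVP//B3LYP-D3(BJ)/def2-SVP. I look at the cost of bending each molecule. Computed for the pair, the 35.8 kcal/mol of electronic energy to distort partner A, the 44.4 kcal/mol of electronic energy to distort partner B and the electronic interaction energy of -33.6 kcal/mol between them add up to the barrier of 46.6 kcal/mol in electronic energy above the separated molecules at B3LYP-D3(BJ)/def2-SVP in the gas phase. Between the two, the electronic distortion energy of partner B at B3LYP-D3(BJ)/def2-SVP in the gas phase, 44.4 kcal/mol, is larger than that of partner A, 35.8 kcal/mol.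

One number is left, the barrier itself. The step has a 52.3 kcal/mol barrier in electronic energy above the separated molecules at ωB97M-V/def2-TZVP//B3LYP-D3(BJ)/def2-SVP in the gas phase. Set against that value, the blind forecast of 39.0 kcal/mol for the barrier in electronic energy above the separated molecules at ωB97M-V/def2-TZVP//B3LYP-D3(BJ)/def2-SVP in the gas phase lies 13.3 kcal/mol under the calculated value.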